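Which bonds have to be made and broken in `CC[C@@H:1](C)[C:5](=O)[CH:3]=[N+:9]=[N-:8]>>CC[C@@H:1](C)[CH:3]=[C:5]=O.[N:9]#[N:8]`?

As drawn, from left to right, this step is a Wolff rearrangement.

One bond has to be made, C1-C3, and two have to be broken, C1-C5 and C3-N9. Let us find those atoms in the reactant, one at a time. C1 is the branching carbon of a sec-butyl group: it bears one hydrogen, a methyl group and an ethyl group, and its fourth bond runs to C5. C5 is a carbonyl carbon, with a doubly bonded oxygen and with C1 and C3 as its two carbon neighbours. C3 bears one hydrogen and is drawn with a double bond to N9. N9 carries a formal positive charge and N8, at the end of the chain, a formal negative charge, so the molecule is neutral overall. The reactant is a diazo ketone.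

Now take the changes in turn. C1-C5 breaks and C1-C3 forms, so the sec-butyl group now stands on C3. C3-N9 breaks, and the two nitrogen atoms leave as a separate molecule, `[N:9]#[N:8]`: N9-N8 rises to a triple bond, and neither atom carries a formal charge any more. C5-C3 rises to a double bond. The organic product, `CC[C@@H:1](C)[CH:3]=[C:5]=O`, is a ketene, in which C3 bears one hydrogen and the sec-butyl group, and C5 has two neighbours, C3 and the oxygen. C1 is a stereocentre, and both sides of the reaction draw it with the same sense, with C3 standing in the place of C5.

B3LYP-D3(BJ)/def2-SVP for energies, geometries and harmonic frequencies alike, an ideal gas at 298.15 K and 1 atm; in this class one molecule passes through the saddle point, and barriers count from the reactant at its lowest located minimum.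

A Gibbs free energy of activation adds to the electronic barrier the changes in zero-point energy, thermal enthalpy and, times minus the temperature, entropy.

42.1 kcal/mol in electronic energy, 38.9 kcal/mol in free energy: a correction of -3.2 kcal/mol.

One molecule keeps its translation and nearly all its rotation: the entropy term alone comes to -0.3 kcal/mol.

104 reactions of the class are counted: their median correction is -4.9 kcal/mol, and four of five run from -5.6 kcal/mol to -3.6 kcal/mol; here it lies over that range.

Taking 4.9 kcal/mol off the electronic barrier of each of these reactions gave the one in free energy to within 1.3 kcal/mol in at least four cases in five: the margin to keep.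

What the median correction gives here, 37.2 kcal/mol, misses the computed 38.9 kcal/mol by 1.7 kcal/mol: outside the margin. B3LYP-D3(BJ)/def2-SVP puts this step's electronic barrier too high: on the same geometries ωB97M-V/def2-TZVP gives 33.8 kcal/mol.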